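Look at the groups on and next to the reacting atoms of this reaction: `CC[C@H]1[C@H](C=O)[C@@H:4]2[C:5](=O)[O:6][C@H:8]1[CH:3]=[CH:9]2>>O=[C:5]=[O:6].CC[C@H]1[C@H](C=O)[CH:4]=[CH:9][CH:3]=[CH:8]1`. As drawn, from left to right, this step is a retro-Diels-Alder loss of carbon dioxide from the bicyclic adduct of a 2-pyrone and an alkene. What sits at the reacting atoms? The reactant has two bridgehead carbons, C4 and C8, each with one hydrogen, joined by three two-atom bridges. C4 is bonded to the lactone carbonyl carbon C5, to the alkene carbon C9, and to the ring carbon that bears the formyl group. C8 is bonded to the lactone oxygen O6, to the alkene carbon C3, and to the ring carbon that bears the ethyl group. Which bonds must break? C4-C5 breaks and C8-O6 breaks, and the bridge of C5 and O6 leaves as carbon dioxide, where O6-C5 rises to a double bond. And the other product? It is a six-membered ring with two double bonds: C4-C9 rises to a double bond, C3-C8 rises to a double bond, and C9-C3 drops to a single bond. Nothing was optimised in a solvent model: the gas-phase geometries are kept, and the energy in such a model is computed on them as they are; every barrier here is an electronic energy at B3LYP-D3(BJ)/def2-SVP; a barrier is counted from the reactant at its lowest located minimum. In the gas phase this step's barrier is 31.5 kcal/mol; in a conductor-like polarizable continuum model of acetonitrile it is 29.7 kcal/mol: the change of medium shifts the barrier by -1.8 kcal/mol. Taking the 400 counted steps of the class together, eight of ten shifts lie from -2.4 kcal/mol to -0.8 kcal/mol, around a median of -1.8 kcal/mol; this step, itself counted, lies within that span. When a further step of the class is taken up, its barrier in the gas phase less 1.8 kcal/mol stands for the one in the conductor-like model of acetonitrile, the margin being 1.0 kcal/mol, the farthest that the span runs from its median; the margin is as wide as the shift scatters in the class and says nothing of a model's accuracy; the margin of this class is larger than half of its median shift (1.0 kcal/mol against 1.8 kcal/mol): in eight of ten counted steps the barrier shifts the same way, by -2.4 kcal/mol at one end and -0.8 kcal/mol at the other. For the step at hand, 31.5 kcal/mol less 1.8 kcal/mol gives 29.7 kcal/mol, the very value computed in the conductor-like model of acetonitrile, to the tenth; without the 1.8 kcal/mol of the rule the gap is 1.8 kcal/mol.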